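Look first at the groups in `CO[C:6]([CH:7]=[CH2:9])=[CH2:1].FC[CH:4]=[O:8]>>CO[C:6]1=[CH:7][CH2:9][C@@H:4](CF)[O:8][CH2:1]1`. The methoxy group sits on C6, and C6 carries the methylene end C1. The other methylene end, C9, is joined to C7. In the second molecule the fluoromethyl group sits on the aldehyde carbon C4, which is double-bonded to O8. So what has to happen? C9-C4 forms, and C1-O8 forms. C7-C6 rises to a double bond. C9-C7 drops to a single bond, C6-C1 drops to a single bond, and C4-O8 drops to a single bond. A six-membered ring closes.

The step drawn here, read from left to right, is a hetero-Diels-Alder reaction of a diene with a heterodienophile.

What would you expect for the climb? The forecaster reasoned that the methoxy group would raise the filled orbital of the diene. It thought the fluoromethyl group would make the carbonyl a better acceptor. The forecaster judged that a carbonyl would still be a reluctant partner. It reasoned that C1 would be the most nucleophilic end and would pair best with C4. The forecaster argued that the orbital coefficients would suit the pairing drawn here less well, and it expected a barrier somewhat above that of the other isomer.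

And the overall energy? The forecaster reasoned that two new single bonds would replace two pi bonds. It thought the carbonyl pi bond would be a strong one to give up. It expected the step to go downhill all the same.

Before you look at any value, fix the convention: the setting, unless another is named: electronic energy, ωB97M-V/def2-TZVP//B3LYP-D3(BJ)/def2-SVP, the gas phase, with a barrier measured from the separated molecules.

How high is the saddle point? This exo structure, with six reacting atoms in its ring, comes out in the calculation at a barrier of 28.7 kcal/mol in electronic energy above the separated molecules at ωB97M-V/def2-TZVP//B3LYP-D3(BJ)/def2-SVP in the gas phase. The blind forecast of 27.0 kcal/mol for the barrier in electronic energy above the separated molecules at ωB97M-V/def2-TZVP//B3LYP-D3(BJ)/def2-SVP in the gas phase lies 1.7 kcal/mol under the calculated value and counts as a hit.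

What happens if you keep the geometries and change the method? One set of structures, the saddle point and the minima on both sides as optimised at B3LYP-D3(BJ)/def2-SVP, gives a barrier in electronic energy above the separated molecules in the gas phase of 22.1 kcal/mol at B3LYP-D3(BJ)/def2-SVP, 25.9 kcal/mol at B3LYP-D3(BJ)/def2-TZVP, 27.2 kcal/mol at M06-2X/6-311+G(d,p), 20.3 kcal/mol at PBE0-D3(BJ)/def2-SVP and 28.7 kcal/mol at ωB97M-V/def2-TZVP.

How far does each method move the barrier from the value at the geometry's own level? Set against B3LYP-D3(BJ)/def2-SVP, B3LYP-D3(BJ)/def2-TZVP//B3LYP-D3(BJ)/def2-SVP raises the barrier, counted from the separated molecules, by 3.8 kcal/mol; both barriers are in electronic energy in the gas phase. Next, set against B3LYP-D3(BJ)/def2-SVP, M06-2X/6-311+G(d,p)//B3LYP-D3(BJ)/def2-SVP raises the barrier, counted from the separated molecules, by 5.1 kcal/mol; both barriers are in electronic energy in the gas phase. Finally, set against B3LYP-D3(BJ)/def2-SVP, PBE0-D3(BJ)/def2-SVP//B3LYP-D3(BJ)/def2-SVP lowers the barrier, counted from the separated molecules, by 1.8 kcal/mol; both barriers are in electronic energy in the gas phase.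

Where does the step lead? The step has a -21.3 kcal/mol reaction energy in electronic energy between the minima at the two ends of the path at ωB97M-V/def2-TZVP//B3LYP-D3(BJ)/def2-SVP in the gas phase. It also has a -19.8 kcal/mol reaction energy in electronic energy between the minima at the two ends of the path at B3LYP-D3(BJ)/def2-SVP in the gas phase. The calculation adds a -29.5 kcal/mol reaction energy in electronic energy between the separate, relaxed molecules of the two sides at ωB97M-V/def2-TZVP//B3LYP-D3(BJ)/def2-SVP in the gas phase. The blind forecast of -21.0 kcal/mol for the reaction energy in electronic energy between the separate, relaxed molecules of the two sides at ωB97M-V/def2-TZVP//B3LYP-D3(BJ)/def2-SVP in the gas phase lies 8.5 kcal/mol over the calculated value.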